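What happens to the barrier of this ring-cleaving step when its energy comes from a second kind of calculation, and what should I allow for on a next step of its kind?

Start with what the drawing puts on the reacting atoms, in `C=[C:7]1C[N:5](O)[CH2:9][O:6]1>>[O:6]=[CH2:9].C=[C:7]1C[N:5]1O`: a hydroxyl group sits on N5, an exocyclic methylene group on C7, and C9 carries two hydrogens. A carbon-nitrogen bond forms, a carbon-nitrogen bond breaks, a carbon-oxygen bond breaks and a carbon-oxygen single bond becomes a double bond: this step and the other members of its class, steps that start from one molecule, taken from two public data sets and computed anew, share this pattern of bonds. In the steps of one class the same bonds change and the same ones share an atom; the members have at most 10 non-hydrogen atoms.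

The reactant is a five-membered ring that runs from C7 through O6, C9 and N5 and over one further methylene carbon back to C7. C9 stands between O6 and N5, a carbon bonded to both oxygen and nitrogen, and C7 is bonded to O6 as well as doubly bonded to its exocyclic carbon. In the step, C7-O6 breaks and C9-N5 breaks, while C9-O6 rises to a double bond; C9 and O6 leave as formaldehyde, `[CH2:9]=[O:6]`. N5-C7 forms, and this new bond closes a three-membered ring of N5, C7 and the methylene carbon in `C=[C:7]1C[N:5]1O`. At the saddle point the reacting atoms N5, C7, O6 and C9 form a ring of four atoms.

On geometries from B3LYP-D3(BJ)/def2-SVP throughout: electronic energies in the gas phase, with barriers from the minimum at the reactant end of the path. -0.2 kcal/mol: by so much this step's barrier moves from M06-2X/def2-TZVP, 86.0 kcal/mol, to ωB97M-V/def2-TZVP, 85.8 kcal/mol. The 128 steps of its class computed alike show -2.5 kcal/mol in the median for that change, eight of ten between -3.8 kcal/mol and -1.5 kcal/mol: this step lies over the upper end of that span. Take the barrier at M06-2X/def2-TZVP of a next step computed alike and add the median of its class; the barrier at ωB97M-V/def2-TZVP should lie within 1.3 kcal/mol of that: in the class itself that held for eight of ten or more of the steps. If nothing is added, this step's barrier at M06-2X/def2-TZVP is 0.2 kcal/mol off the one at ωB97M-V/def2-TZVP; the class's median added gives a sum of 83.5 kcal/mol, 2.3 kcal/mol away: outside the allowance; for this one step adding the median widens the miss. This step is itself among the 128 steps counted.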